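Student: How close can somebody come to the transition state of this ring closure with nothing but the drawn structures to go on?

Let us start with what the forecaster had in hand. It saw the two reactants, the product, the bonds that change, and which kind of barrier was asked for. It saw no energy, no length and no bond order from the calculation. The reaction as drawn is `C[C:1]#[N+:7][N-:2]c1ccccc1.CS[C:5]#[C:3]C>>CS[c:5]1[c:1](C)[n:7][n:2](-c2ccccc2)[c:3]1C`. To name the molecules, partner A is `C[C:1]#[N+:7][N-:2]c1ccccc1`, which bears C1, N2 and N7, and partner B is `C[C:3]#[C:5]SC`, which bears C3 and C5. In partner A the carbon C1 bears a methyl group and the nitrogen N2 bears the phenyl ring, with N7 between them. In partner B the carbon C5 bears the methylthio group and C3 bears a methyl group. The product is `CS[c:5]1[c:1](C)[n:7][n:2](-c2ccccc2)[c:3]1C`, a ring of five atoms. To close it, C1-C5 forms and N2-C3 forms.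

Now the reasoning from the structures alone. The forecaster reasoned that C1 carries the weightier orbital share of partner A, and it reasoned that the phenyl ring spreads out the charge on N2. It thought that the sulfur group makes C5 the readier end of the triple bond. The carbon-carbon contact was therefore expected to be the tighter of the two at the saddle point, and the nitrogen-carbon contact was expected to be the wider one. On the barrier, the forecaster judged partner A to be a reactive species. It reasoned that bending a linear triple bond into a ring should cost something, and it thought that the sulfur group should give some of that back. On the position of the saddle point, the forecaster argued that a stable new ring should release a great deal of energy, so that the saddle point should come with both contacts still long.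

Then comes the calculation, geometry to begin with. The optimised saddle point has C1-C5 at 2.32 Å at the transition state. On this carbon-carbon distance, the forecast of 2.25 Å for C1-C5 came out 0.07 Å too short, which counts as a hit. The other contact appears as N2-C3 at 2.50 Å. The forecast of 2.50 Å for N2-C3 came out exactly right, which counts as a hit. For scale, the finished ring has C1-C5 at 1.43 Å at the product end of the path and N2-C3 at 1.37 Å. The motion across the saddle point belongs to a single imaginary frequency of 328i cm-1, and within it C1-C5 makes up 72% of the stretching of the two forming bonds in the imaginary mode.

How much bonding is there at these distances? A word on definitions is needed here: charges are IAO charges and bond orders are Wiberg bond orders in the IAO basis, at B3LYP-D3(BJ)/def2-SVP. With that settled, the saddle point shows C1-C5 with a bond order of 0.22 at the transition state and N2-C3 with a bond order of 0.16. The triple bond of partner B is represented by C5-C3 with a bond order of 2.49. The two forming bonds have made 15% of their change in bond order on average. As to where on the path this structure lies, the blind forecast that the transition state would be early holds: the transition state is early.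

What does it cost to get there? A convention comes before any energy: unless something else is named, an energy here is an electronic energy at ωB97M-V/def2-TZVP on geometries from B3LYP-D3(BJ)/def2-SVP in the gas phase, and a barrier is counted from the complex of the two partners. Bending the two molecules has its price, and the electronic distortion energy of partner A at B3LYP-D3(BJ)/def2-SVP in the gas phase, 9.3 kcal/mol, is larger than that of partner B, 7.5 kcal/mol. Set against this is an electronic interaction energy of -14.3 kcal/mol between the two distorted partners at the transition state at B3LYP-D3(BJ)/def2-SVP in the gas phase. Across the whole step the calculation finds a reaction energy in electronic energy between the minima at the two ends of the path at ωB97M-V/def2-TZVP//B3LYP-D3(BJ)/def2-SVP in the gas phase that comes to -100.0 kcal/mol. The climb itself comes out as a barrier in electronic energy above the complex of the two partners at ωB97M-V/def2-TZVP//B3LYP-D3(BJ)/def2-SVP in the gas phase that comes to 14.2 kcal/mol. For this height, the blind forecast of 14.0 kcal/mol for the barrier in electronic energy above the complex of the two partners at ωB97M-V/def2-TZVP//B3LYP-D3(BJ)/def2-SVP in the gas phase came out 0.2 kcal/mol too low, which counts as a hit.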